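In `C/[CH:7]=[CH:3]\[CH2:5][O:6]/[CH:4]=[CH:1]/CC#N` the oxygen O6 links two pieces of carbon chain. On one side it is bonded to the methylene carbon C5, which leads on to the double bond between C3 and C7; C7 bears a methyl group. On the other side O6 is bonded to C4, which is doubly bonded to C1; C1 bears a methylene group that ends in a cyano group.

Which bonds must change to reach `C[C@@H:7]([CH:3]=[CH2:5])[C@H:1](CC#N)[CH:4]=[O:6]`? C1-C7 forms and O6-C5 breaks. C4-O6 rises to a double bond, and with it the aldehyde group appears. C5-C3 rises to a double bond, which leaves a terminal vinyl group. C1-C4 drops to a single bond, and C3-C7 drops to a single bond. C1 and C7 both become stereocentres, one with the cyanomethyl group and one with the methyl group.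

What shape does the saddle point take? The reacting atoms C1, C4, O6, C5, C3 and C7 form a ring of six atoms there, a chair.

How high does this saddle point lie above the reactant, and how does the number depend on the level that is asked? A convention comes before any energy: the level is B3LYP-D3(BJ)/def2-SVP in the gas phase and the energies are given in electronic energy, unless something else is named; a barrier is counted from the reactant at its lowest located minimum.

The geometries of the saddle point and of the minima beside it were optimised once, and the other levels are single points on them. For the climb, on the geometries optimised at B3LYP-D3(BJ)/def2-SVP, the saddle point's and those of the minima on both sides, the barrier in electronic energy above the reactant at its lowest located minimum in the gas phase comes to 25.6 kcal/mol at B3LYP-D3(BJ)/def2-SVP, 32.3 kcal/mol at M06-2X/def2-TZVP and 29.1 kcal/mol at PBE0-D3(BJ)/def2-SVP.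

What does the step release at each of the three levels? The geometry's own level yields a reaction energy of -16.1 kcal/mol in electronic energy between the separate, relaxed molecules of the two sides at B3LYP-D3(BJ)/def2-SVP in the gas phase. A single-point evaluation comes to a reaction energy of -14.6 kcal/mol in electronic energy between the separate, relaxed molecules of the two sides at M06-2X/def2-TZVP//B3LYP-D3(BJ)/def2-SVP in the gas phase. The remaining level has a reaction energy of -16.8 kcal/mol in electronic energy between the separate, relaxed molecules of the two sides at PBE0-D3(BJ)/def2-SVP//B3LYP-D3(BJ)/def2-SVP in the gas phase.

How do the barriers stand against that of the geometry's own level? In the same order of levels, set against B3LYP-D3(BJ)/def2-SVP, M06-2X/def2-TZVP//B3LYP-D3(BJ)/def2-SVP raises the barrier, counted from the reactant at its lowest located minimum, by 6.7 kcal/mol, both in electronic energy in the gas phase. For the other single point, set against B3LYP-D3(BJ)/def2-SVP, PBE0-D3(BJ)/def2-SVP//B3LYP-D3(BJ)/def2-SVP raises the barrier, counted from the reactant at its lowest located minimum, by 3.5 kcal/mol, both in electronic energy in the gas phase.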